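Put yourself in the forecaster's seat. You can see the two structures, the bonds that change, the level, the medium and the question being asked, and you can see no number from the calculation: no energy, no length, no bond order. The drawing in front of you is this: `C=CC[N+:2](=[CH2:6])[O-:5].CCC[CH:8]=[CH2:3]>>C=CC[N:2]1[CH2:6][CH2:3][C@H:8](CCC)[O:5]1`. As drawn, from left to right, this step is a 1,3-dipolar cycloaddition of a nitrone to an alkene. Partner A is `C=CC[N+:2](=[CH2:6])[O-:5]`, which bears N2, O5 and C6, and partner B is `[CH2:3]=[CH:8]CCC`, which bears C3 and C8.

What can you read off the drawing? N2 carries an allyl group and is joined to O5 and to C6, a bare methylene end. N2 bears the formal positive charge and O5 the negative one. In partner B, C3 is the terminal methylene of the alkene and C8 bears the propyl chain. Two bonds form, C6-C3 and O5-C8, so a ring of five atoms closes in the product: N2, C6, C3, C8 and O5. C6-N2 drops to a single bond, and C3-C8 drops to a single bond as well.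

What would you do with that? The forecaster judged that neither partner carried an activating substituent. It reasoned that counting from the weakly bound complex should bring little relief. It guessed a figure for the free-energy barrier from those two thoughts. The forecaster reasoned that the propyl chain on C8 should hold back the bond to that carbon. It expected C6-C3 to be the shorter of the two forming distances at the transition state, and it guessed a value for each. It expected a moderately asynchronous but concerted saddle. It expected that transition state to be central, roughly midway along the path.

Now open the calculation and start with the geometry. Its saddle point has C6-C3 at 2.18 Å at the transition state. The forecast of 2.18 Å for C6-C3 turned out exactly right, which counts as a hit. On the oxygen side you find O5-C8 at 2.17 Å. The forecast of 2.30 Å for O5-C8 turned out 0.13 Å too long, which counts as a hit. Where do these two bonds end up? In the finished ring you find C6-C3 at 1.54 Å at the product end of the path and O5-C8 at 1.45 Å.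

A distance tells you where the atoms are. What do the electrons do? For that you need one convention: bond orders are Wiberg bond orders in the IAO basis and charges are IAO charges, at B3LYP-D3(BJ)/def2-SVP. Look at the two new bonds: the saddle point carries a C6-C3 bond order of 0.39 at the transition state and an O5-C8 bond order of 0.32. Inside the partners, the same structure has a C6-N2 bond order of 1.37, a C3-C8 bond order of 1.54 and an N2-O5 bond order of 1.22. How far along the road is that? C6-C3 stands at 40% of its change in bond order, and O5-C8 stands at 34% of its change in bond order. The two forming bonds have made 37% of their change in bond order on average, and the calculation reports a synchronicity of 0.92 at the transition state. The blind forecast that the transition state would be central does not hold: this is an early transition state.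

Has charge moved between the partners? You can read a net charge of -0.01 e on partner A at the transition state and a net charge of 0.01 e on partner B at the transition state. Now follow two atoms of partner A. You meet C6 with a charge of -0.28 e at the reactant end of the path, then C6 with a charge of -0.19 e at the transition state. The oxygen gives O5 with a charge of -0.51 e at the reactant end of the path, then O5 with a charge of -0.45 e at the transition state.

Energies come next. The setting, unless another is named: free energy (low modes after Grimme, 1 M), ωB97M-V/def2-TZVP//B3LYP-D3(BJ)/def2-SVP, the gas phase, with a barrier measured from the complex of the two partners. The path computed for this step runs through the endo saddle point, though the exo one is lower in energy. Take the frontier orbitals to begin with. The gap from the HOMO of partner A to the LUMO of partner B at B3LYP-D3(BJ)/def2-SVP, 6.5 eV, and the gap from the HOMO of partner B to the LUMO of partner A at B3LYP-D3(BJ)/def2-SVP, 6.4 eV, are about the same. What does it cost to bring the partners to the saddle geometry, and what comes back? The 14.1 kcal/mol of electronic energy to distort partner A, the 8.0 kcal/mol of electronic energy to distort partner B and the electronic interaction energy of -15.0 kcal/mol between them add up to the barrier of 7.1 kcal/mol in electronic energy above the separated molecules at B3LYP-D3(BJ)/def2-SVP in the gas phase. Then look at the whole step from end to end, where the calculation arrives at a reaction energy that comes to -25.6 kcal/mol between the minima at the two ends of the path, in free energy (low modes after Grimme, 1 M) at ωB97M-V/def2-TZVP//B3LYP-D3(BJ)/def2-SVP in the gas phase. The path has a single stage.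

One height remains, the one you have been waiting for. The calculation has a 20.1 kcal/mol barrier above the complex of the two partners, in free energy (low modes after Grimme, 1 M) at ωB97M-V/def2-TZVP//B3LYP-D3(BJ)/def2-SVP in the gas phase. The blind forecast of 23.5 kcal/mol for the barrier in free energy (low modes after Grimme, 1 M) above the complex of the two partners at ωB97M-V/def2-TZVP//B3LYP-D3(BJ)/def2-SVP in the gas phase turned out 3.4 kcal/mol too high.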